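Notes to self on the methoxy shift. The forecaster had only the drawn structures, the list of changing bonds, the level and the medium; no energy, no length and no bond order from the calculation was in view. The reaction as drawn is `C[O:5][C:3](=[O:1])/[C:9](C)=[C:7](\C)N>>C[O:5][C:7](C)(N)[C:9](C)=[C:3]=[O:1]`.

What anyone can read off the drawing comes next. In `C[O:5][C:3](=[O:1])/[C:9](C)=[C:7](\C)N` the methoxy oxygen O5 sits on the ester carbon C3, and C3 is joined through C9 to C7, the carbon that bears the amino group and a methyl group. In `C[O:5][C:7](C)(N)[C:9](C)=[C:3]=[O:1]` O5 has moved. C7-O5 forms and C3-O5 breaks. C9-C7 drops to a single bond, and C3-C9 rises to a double bond, which leaves a ketene unit at C3. The reacting atoms O5, C3, C9 and C7 make a ring of four atoms at the transition state.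

Now the forecast. The forecaster pictured O5 bridging the two carbons across the intervening one, with an oxygen lone pair taking over from the breaking bond. It reasoned that the migrating group would carry some methoxide character, and that the nitrogen lone pair should ease the charge separation at the amino-bearing carbon. The forecaster thought that the tight four-membered geometry, the costly cumulene product and the loss of the ester's conjugation should still make the climb high. The forecaster reasoned that a product lying above the reactant should push the saddle point to the late side, with the ketene largely in place. For the lengths, it reasoned that the breaking ester bond should be strongly stretched, and that the forming bond should be stretched somewhat further still. The forecaster argued that this forming bond would end as a saturated carbon-oxygen bond, so it expected the greater length there.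

On to the calculation, geometry before energy. The ends of the path give the frame: the calculation has C3-O5 measuring 1.36 Å at the reactant end of the path and C7-O5 measuring 1.44 Å at the product end of the path. At the saddle point it finds 1.82 Å for C7-O5 and 1.69 Å for C3-O5 at the transition state. A word on definitions: the bond orders are of Wiberg's kind, in the IAO basis and the charges are IAO charges, at B3LYP-D3(BJ)/def2-SVP. With that settled, the calculation gives a bond order of 0.46 for C7-O5 at the transition state and a bond order of 0.53 for C3-O5. As for the progress of the two, on average the two forming and breaking bonds stand at 49% of their change in bond order. The calculation also gives a synchronicity of 0.98 at the transition state, and along the path the bonds change in one stage. For the charge at the amino-bearing carbon, the calculation gives C7 with a charge of 0.17 e at the reactant end of the path and then C7 with a charge of 0.33 e at the transition state. For the migrating oxygen it gives O5 with a charge of -0.36 e at the reactant end of the path and then O5 with a charge of -0.38 e at the transition state.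

Now the energies, and the convention for them: energies are given in electronic energy at ωB97M-V/def2-TZVP//B3LYP-D3(BJ)/def2-SVP in the gas phase, unless something else is named, and a barrier is counted from the minimum at the reactant end of the path. The calculation gives a barrier of 48.6 kcal/mol in electronic energy above the minimum at the reactant end of the path at ωB97M-V/def2-TZVP//B3LYP-D3(BJ)/def2-SVP in the gas phase. For the step as a whole it gives a reaction energy of 27.9 kcal/mol in electronic energy between the minima at the two ends of the path at ωB97M-V/def2-TZVP//B3LYP-D3(BJ)/def2-SVP in the gas phase.

The verdicts, item by item. On the barrier: the blind forecast of 40.0 kcal/mol for the barrier in electronic energy above the minimum at the reactant end of the path at ωB97M-V/def2-TZVP//B3LYP-D3(BJ)/def2-SVP in the gas phase came out 8.6 kcal/mol too low. On the place of the saddle point: the blind forecast that the transition state would be late does not hold: the saddle point is central. On the forming bond: the blind forecast of 2.02 Å for C7-O5 at the transition state came out 0.20 Å too long. On the breaking bond: the forecast of 1.92 Å for C3-O5 came out 0.23 Å too long.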